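Four bonds have to be made or broken in `COC(=O)CC[CH2:4][c:5]1[n:1][o:3][c:6](=O)[o:7]1>>COC(=O)CC[CH2:4][N:1]=[C:5]=[O:7].O=[C:6]=[O:3]`: C4-N1 forms, and C4-C5, N1-O3 and C6-O7 break. The single reactant carries a five-membered ring of C5, N1, O3, C6 and O7, joined in that sequence and closed from O7 back to C5, with a double bond between C5 and N1 and a carbonyl oxygen on C6 outside the ring. C4 is a methylene carbon attached to C5, and it belongs to a chain of three methylene groups that runs to a methyl ester group. N1 has O3 and C5 as its neighbours; C5 has N1, O7 and C4. The ring opens at two places, and C6 departs with O3 and the carbonyl oxygen: O3-C6 rises to a double bond, and this fragment is carbon dioxide. The other product is an isocyanate, in which N1 now bears C4 and C5-O7 rises to a double bond, leaving C5 with N1 and O7 as its two neighbours.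

For this reaction's class there is a card (a summary in numbers, counted over reactions of one class), made from 49 reactions that we computed ourselves; as drawn, each is a loss of carbon dioxide from a dioxazolone to an isocyanate (the Lossen type); without exception they start from a 1,4,2-dioxazol-5-one whose position 3 is bound to a CH2 group. The level is ωB97M-V/def2-TZVP//B3LYP-D3(BJ)/def2-SVP in the gas phase, the energies are electronic, and a barrier counts from the minimum at the reactant end of the path. 41.9 kcal/mol is the card's median barrier, and 41.4 kcal/mol to 42.7 kcal/mol holds eight of ten of its barriers. On its own members, one left out at a time, the card's estimate errs by 0.4 kcal/mol on the mean and stays within two kcal/mol for 100% of them. The other members' median gives this reaction 41.9 kcal/mol. This reaction's own calculation finds a barrier of 43.8 kcal/mol. This barrier lies over the upper end of the span in which eight of ten of the card's barriers lie. The estimate missed by 1.9 kcal/mol, too low; that is larger than the card's mean error of 0.4 kcal/mol. At the saddle point, C4-N1: between 2.20 Å and 2.24 Å in eight of ten of the card's reactions, 2.21 Å by the card's estimate, 2.20 Å in the calculation; C4-C5: between 1.56 Å and 1.58 Å in eight of ten of the card's reactions, 1.57 Å by the card's estimate, 1.57 Å in the calculation; N1-O3: between 1.91 Å and 1.94 Å in eight of ten of the card's reactions, 1.93 Å by the card's estimate, 1.94 Å in the calculation; C6-O7: between 2.15 Å and 2.24 Å in eight of ten of the card's reactions, 2.19 Å by the card's estimate, 2.20 Å in the calculation.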